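What exactly changes in this step, bond by bond, and what can I carry over to a further step of its kind?

Start with the groups on and next to the reacting atoms in the reaction as drawn: `CC(=O)O/[C:2]([C:1](C)=[O:3])=[C:8](\C)[CH3:5]>>CC(=O)O/[C:2](=[C:1](\C)[OH:3])[C:8](C)=[CH2:5]`. O3 is the carbonyl oxygen on C1, and C1 also carries a methyl group. C2, the neighbour of C1, bears an acetoxy group through the ester oxygen. C8 is joined to C2 by a double bond and carries two methyl groups; C5 is the carbon of one of them, and H5 is one of its three hydrogens.

As drawn, from left to right, this step is a [1,5] sigmatropic shift of hydrogen from a methyl group, cis to the carbonyl group, to the oxygen of an enone or enal, giving a dienol.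

The reactant is an enone with an ester group on its alpha carbon, C2, and the product is an isomer of it. H5 passes from C5 to O3: the H5-O3 bond forms and the H5-C5 bond breaks. The product is a dienol, in which O3 is the oxygen of a hydroxyl group on C1 and C5 is a methylene end on C8. Among the heavy atoms, C1-O3 drops to a single bond, C2-C1 rises to a double bond, C8-C2 drops to a single bond and C5-C8 rises to a double bond.

One set of geometries, optimised at B3LYP-D3(BJ)/def2-SVP, serves both levels; each reaction energy is taken between the reactant and the product, each at its lowest located minimum; the energies are electronic, in the gas phase. For this step the calculation gives a reaction energy of 10.7 kcal/mol at M06-2X/def2-TZVP and of 12.6 kcal/mol at ωB97M-V/def2-TZVP; that is a shift of +1.9 kcal/mol. In this class, with 153 steps counted, the shift has a median of +1.8 kcal/mol, eight of ten from +1.5 kcal/mol to +2.0 kcal/mol; this step is among those counted and lies inside that span. As to a further step of the class, add 1.8 kcal/mol to its reaction energy at M06-2X/def2-TZVP to estimate the one at ωB97M-V/def2-TZVP, allowing 0.3 kcal/mol, as far as that span reaches from the median; that margin is on the change of level alone. Worked on this step, 10.7 kcal/mol plus 1.8 kcal/mol makes 12.5 kcal/mol, where ωB97M-V/def2-TZVP gives 12.6 kcal/mol, a gap of 0.1 kcal/mol, inside the margin.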